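`[N-:9]=[N+:6]=[O:3].COB(OC)[C:7]#[CH:4]`

On C7 sits a boron atom with two methoxy groups, and C4 bears a lone hydrogen; the triple bond joins these two carbons. In the other partner, N9 and O3 are the two ends of a three-atom chain with N6 in the middle. As drawn: `[N-:9]=[N+:6]=[O:3].COB(OC)[C:7]#[CH:4]>>COB(OC)[c:7]1[n:9][n:6][o:3][cH:4]1`. As drawn, from left to right, this step is a 1,3-dipolar cycloaddition of nitrous oxide to an alkyne. Two bonds form, O3-C4 and N9-C7, and a five-membered ring closes.

The forecaster reasoned that nitrous oxide is a reluctant dipole. It thought the frontier orbitals of the dipole poorly matched to an alkyne. The forecaster argued that the empty p orbital on boron should help a little, and that the two oxygens on boron should damp that help. It judged that bending the chain should be the main cost of the climb. For the energy of the whole step, the forecaster reasoned that the new sigma bonds and the new ring should outweigh the lost alkyne pi bond and the lost stabilisation of the dipole. It expected the weak nitrogen-oxygen single bond of the product to give some of that back. The forecaster concluded that the step should run clearly downhill.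

Now the climb. First the convention: unless something else is named, an energy here is an electronic energy at ωB97M-V/def2-TZVP on geometries from B3LYP-D3(BJ)/def2-SVP in the gas phase and a barrier is counted from the separated molecules. The calculation arrives at a barrier that comes to 27.1 kcal/mol above the separated molecules, in electronic energy at ωB97M-V/def2-TZVP//B3LYP-D3(BJ)/def2-SVP in the gas phase. The blind forecast of 27.0 kcal/mol for the barrier in electronic energy above the separated molecules at ωB97M-V/def2-TZVP//B3LYP-D3(BJ)/def2-SVP in the gas phase turned out 0.1 kcal/mol too low, which counts as a hit.

Next in line is zero-point energy, with a barrier that comes to 27.7 kcal/mol above the separated molecules, in electronic energy with zero-point energy at ωB97M-V/def2-TZVP//B3LYP-D3(BJ)/def2-SVP in the gas phase. Enthalpy brings a barrier that comes to 27.1 kcal/mol above the separated molecules, in enthalpy at ωB97M-V/def2-TZVP//B3LYP-D3(BJ)/def2-SVP in the gas phase. Free energy comes out as a barrier that comes to 37.9 kcal/mol above the separated molecules, in free energy (harmonic, 1 atm) at ωB97M-V/def2-TZVP//B3LYP-D3(BJ)/def2-SVP in the gas phase. Going from electronic energy to free energy (harmonic, 1 atm) at B3LYP-D3(BJ)/def2-SVP in the gas phase raises the barrier, counted from the separated molecules, by 10.8 kcal/mol. Treating the low modes differently yields a barrier that comes to 38.7 kcal/mol above the separated molecules, in free energy (low modes after Grimme, 1 atm) at ωB97M-V/def2-TZVP//B3LYP-D3(BJ)/def2-SVP in the gas phase.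

The standard state is the reference concentration of the dissolved species, the one to which a free energy is referred. Changing that reference yields a barrier that comes to 36.0 kcal/mol above the separated molecules, in free energy (harmonic, 1 M) at ωB97M-V/def2-TZVP//B3LYP-D3(BJ)/def2-SVP in the gas phase. With the low modes treated as before, the same change yields a barrier that comes to 36.8 kcal/mol above the separated molecules, in free energy (low modes after Grimme, 1 M) at ωB97M-V/def2-TZVP//B3LYP-D3(BJ)/def2-SVP in the gas phase.

So far everything started from the separated molecules. The other zero is the minimum at the reactant end of the path, where the two partners sit as a complex. From there the calculation has a barrier that comes to 30.2 kcal/mol above the complex of the two partners, in electronic energy at ωB97M-V/def2-TZVP//B3LYP-D3(BJ)/def2-SVP in the gas phase. The same start also carries a barrier that comes to 32.4 kcal/mol above the complex of the two partners, in free energy (harmonic, 1 atm) at ωB97M-V/def2-TZVP//B3LYP-D3(BJ)/def2-SVP in the gas phase. Counted from the complex of the two partners the barrier in electronic energy at B3LYP-D3(BJ)/def2-SVP in the gas phase is 4.4 kcal/mol higher than counted from the separated molecules. Keep basis-set superposition in mind: with a double-zeta basis, partners that sit close use each other's basis functions, so the complex and the saddle point both come out a few kcal/mol too low relative to the separated molecules.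

Now where the step leads. The step has a reaction energy that comes to -42.9 kcal/mol between the separate, relaxed molecules of the two sides, in electronic energy at ωB97M-V/def2-TZVP//B3LYP-D3(BJ)/def2-SVP in the gas phase. The blind forecast of -32.0 kcal/mol for the reaction energy in electronic energy between the separate, relaxed molecules of the two sides at ωB97M-V/def2-TZVP//B3LYP-D3(BJ)/def2-SVP in the gas phase turned out 10.9 kcal/mol too high. The path has a reaction energy that comes to -39.7 kcal/mol between the minima at the two ends of the path, in electronic energy at ωB97M-V/def2-TZVP//B3LYP-D3(BJ)/def2-SVP in the gas phase. The geometry method has a reaction energy that comes to -38.4 kcal/mol between the minima at the two ends of the path, in electronic energy at B3LYP-D3(BJ)/def2-SVP in the gas phase.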